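`CCO/[C:2]([C:7](CC)=[O:8])=[C:6](\C)[O:4][C:5](C)=O`

What happens when the acetyl group on O4 of `CCO/[C:2]([C:7](=[O:8])CC)=[C:6](\C)[O:4][C:5](C)=O` moves over to O8 to give `CCO/C(C(C)=O)=C(\CC)OC(C)=O`, and how high and how balanced is the transition state of that shift?

The forecaster pictured C5 briefly bound to both oxygens in an intramolecular acyl transfer. The structures show what has to change. C2 carries the ethoxy group, C6 carries a methyl group and O4, and C7 carries an ethyl group and O8. C5 bears a methyl group and a carbonyl oxygen. O8-C5 forms and O4-C5 breaks, while C6-O4 and C7-C2 rise to double bonds and C2-C6 and O8-C7 drop to single bonds. No hydrogen changes place.

The forecaster reasoned that a methyl on C6 and an ethyl on C7 made the two ends nearly symmetric. With such even ends the step should be close to thermoneutral, and the transition state should lie centrally. O4-C5 and O8-C5 should then be nearly equal in length, each stretched beyond a normal ester bond yet inside a van der Waals contact. The forecaster reasoned that the carbonyl oxygen on C5 would keep much of its double-bond character and that this would limit the cost. The forecaster judged that the barrier should be of the kind typical of uncatalysed acyl shifts between oxygens.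

The geometry comes first. The calculation starts from O4-C5 at 1.38 Å at the reactant end of the path. The optimised structure of the saddle region has O4-C5 at 1.71 Å at the transition state, and the forecast of 1.95 Å for O4-C5 is 0.24 Å longer than the calculated value. On the forming side the same structure has O8-C5 at 1.72 Å, and the forecast of 1.95 Å for O8-C5 is 0.23 Å longer than the calculated value. The product carries O8-C5 at 1.38 Å at the product end of the path.

How far have the bonds come? Bond orders are Wiberg bond orders in the IAO basis and charges are IAO charges, at B3LYP-D3(BJ)/def2-SVP. The two bonds to the migrating carbon appear as O8-C5 with a bond order of 0.49 at the transition state and O4-C5 with a bond order of 0.50. In the backbone the two carbon-carbon links show C7-C2 with a bond order of 1.32 and C2-C6 with a bond order of 1.32. Its two carbon-oxygen bonds show C6-O4 with a bond order of 1.37 and O8-C7 with a bond order of 1.38. O8-C5 has made 49% of its change in bond order, and O4-C5 has made 50% of its change in bond order. The blind forecast that the transition state would be central holds: the saddle point is central. O4-C5 and O8-C5 are about equally far along at the transition state, and along the path O4-C5 and O8-C5 change together. The path runs in one stage.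

The charges come next, atom by atom. The oxygen that lets go starts as O4 with a charge of -0.33 e at the reactant end of the path and then appears as O4 with a charge of -0.38 e at the transition state. The oxygen that takes up the acetyl group starts as O8 with a charge of -0.43 e at the reactant end of the path and then appears as O8 with a charge of -0.39 e at the transition state. The migrating carbon starts as C5 with a charge of 0.55 e at the reactant end of the path and then appears as C5 with a charge of 0.55 e at the transition state.

Last comes the energy of the shift. What follows is electronic energy at B3LYP-D3(BJ)/def2-TZVP on geometries from B3LYP-D3(BJ)/def2-SVP in the gas phase wherever nothing else is named, with each barrier counted from the reactant at its lowest located minimum. The step has a reaction energy in electronic energy between the separate, relaxed molecules of the two sides at B3LYP-D3(BJ)/def2-TZVP//B3LYP-D3(BJ)/def2-SVP in the gas phase that comes to 0.7 kcal/mol. The climb itself is a barrier in electronic energy above the reactant at its lowest located minimum at B3LYP-D3(BJ)/def2-TZVP//B3LYP-D3(BJ)/def2-SVP in the gas phase that comes to 14.7 kcal/mol. The blind forecast of 23.0 kcal/mol for the barrier in electronic energy above the reactant at its lowest located minimum at B3LYP-D3(BJ)/def2-TZVP//B3LYP-D3(BJ)/def2-SVP in the gas phase lies 8.3 kcal/mol over the calculated value.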